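What could be known before any number existed? The forecaster saw the two drawn structures, `N#[C:8][NH:1][C:4](N)=[O:6]` and `[H]/[N:1]=[C:4](\N)[O:6][C:8]#N`, the list of bonds that change, the method and the medium. It saw no energy, no distance and no bond order. Whatever it said about the saddle point had to come from the drawings.

The drawings say this much. In the reactant a cyano group hangs by its carbon C8 on the nitrogen N1, and N1 is joined to the carbonyl carbon C4, which carries the oxygen O6 and an amino group. In the product the cyano group sits on O6. So N1-C8 breaks and C8-O6 forms. N1-C4 rises to a double bond, and C4-O6 drops to a single bond. The hydrogen on N1 stays where it is. The reacting atoms N1, C4, O6 and C8 form a ring of four atoms at the transition state.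

From there the forecaster reasoned that a migration through so small a ring would force the two partial bonds at C8 into a sharp angle. It reasoned that the developing charge would find no good place to spread, and it expected a large barrier for that reason. The forecaster thought the cyano group might help somewhat by taking some negative charge onto its own nitrogen. The forecaster judged the product to be the weaker arrangement, since nitrogen was thought to be the better partner for the nitrile and since a carbon-oxygen double bond would be traded for a carbon-nitrogen one. The forecaster concluded that the step should run uphill and that the transition state should therefore be late. It expected C8-O6 to be well formed there and N1-C8 to be noticeably stretched. The two partial bonds should be of similar length, with the breaking one expected to be marginally longer.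

What has to be known first is whether there is one saddle point to talk about at all. On that question, the path runs in one stage, and the saddle point carries a single imaginary frequency of 613i cm-1.

Next, where does the migrating carbon stand between its two partners? Start with the oxygen side. The optimised structure has C8-O6 measuring 1.52 Å at the transition state, to be set against C8-O6 measuring 1.30 Å at the product end of the path. The blind forecast of 1.78 Å for C8-O6 at the transition state is 0.26 Å longer than the calculated value.

Then the nitrogen side. The bond begins with N1-C8 measuring 1.34 Å at the reactant end of the path, and the saddle point shows N1-C8 measuring 1.69 Å at the transition state. For this distance, the forecast of 1.84 Å for N1-C8 is 0.15 Å longer than the calculated value and counts as a hit.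

Distances alone do not say how much bonding is left, and a second measure is needed. A word on definitions: bond orders are Wiberg bond orders in the IAO basis and charges are IAO charges, at B3LYP-D3(BJ)/def2-SVP. By that measure the calculation finds a bond order of 0.72 for C8-O6 at the transition state and a bond order of 0.58 for N1-C8. The two bonds of the ring that only change their order show a bond order of 1.45 for N1-C4 and a bond order of 1.15 for C4-O6. How far along its own course is each of the bonds at C8? C8-O6 stands at 64% of its change in bond order, and N1-C8 stands at 50% of its change in bond order. For the pair, on average the two forming and breaking bonds stand at 57% of their change in bond order. The same analysis yields a synchronicity of 0.88 at the transition state. As to the place of the saddle point along the path, the blind forecast that the transition state would be late does not hold: the transition state is central.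

Is charge piling up anywhere in the ring? Each atom has to be read against its own starting value. C8 goes from a charge of 0.21 e on C8 at the reactant end of the path to a charge of 0.26 e on C8 at the transition state. N1 goes from a charge of -0.34 e on N1 at the reactant end of the path to a charge of -0.41 e on N1 at the transition state. O6 goes from a charge of -0.47 e on O6 at the reactant end of the path to a charge of -0.35 e on O6 at the transition state.

Only now the energies, and before them the convention has to be fixed: energies are given in electronic energy at ωB97M-V/def2-TZVP//B3LYP-D3(BJ)/def2-SVP in the gas phase, unless something else is named, and a barrier is counted from the minimum at the reactant end of the path. What separates the two ends of the path? The computed answer is a reaction energy of 26.8 kcal/mol in electronic energy between the minima at the two ends of the path at ωB97M-V/def2-TZVP//B3LYP-D3(BJ)/def2-SVP in the gas phase. How high is the saddle point, and does the answer hang on the functional? One functional returns a 58.8 kcal/mol barrier in electronic energy above the minimum at the reactant end of the path at B3LYP-D3(BJ)/def2-SVP in the gas phase. A second returns a 58.4 kcal/mol barrier in electronic energy above the minimum at the reactant end of the path at M06-2X/def2-TZVP//B3LYP-D3(BJ)/def2-SVP in the gas phase. The third, the one that the text's energies refer to, returns a 57.2 kcal/mol barrier in electronic energy above the minimum at the reactant end of the path at ωB97M-V/def2-TZVP//B3LYP-D3(BJ)/def2-SVP in the gas phase. Against this value, the blind forecast of 40.0 kcal/mol for the barrier in electronic energy above the minimum at the reactant end of the path at ωB97M-V/def2-TZVP//B3LYP-D3(BJ)/def2-SVP in the gas phase lies 17.2 kcal/mol under the calculated value.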